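`C[C:8]#[N+:7][N-:5]/[C:9](C)=[N:4]/c1ccc(F)cc1`

A methyl group sits on C8, a second methyl group sits on C9, and N4 bears a para-fluorophenyl group in the step `C[C:8]#[N+:7][N-:5]/[C:9](C)=[N:4]/c1ccc(F)cc1>>C[c:8]1[n:7][n:5][c:9](C)[n:4]1-c1ccc(F)cc1`. As drawn, from left to right, this step is a ring closure of an N-imidoyl nitrile imine to a 4H-1,2,4-triazole. The reactant is an open chain that runs C8, N7, N5, C9, N4. C8 has a triple bond to N7, and N7 bears the formal positive charge. N5 bears the formal negative charge and has a single bond to C9, and C9 has a double bond to N4. C8 and N4 are the two ends of this chain, and each has two neighbouring heavy atoms in the reactant. In the product, the same five atoms make up a five-membered ring, and no atom carries a formal charge. C8-N4 forms and closes that ring, which gives C8 and N4 three neighbouring heavy atoms each. N5-C9 rises to a double bond, and C9-N4 drops to a single bond. C8-N7, triple in the reactant, is drawn double in the product. The barriers told here are electronic energies, all at B3LYP-D3(BJ)/def2-SVP; every barrier is taken from the reactant at its lowest located minimum; no structure was relaxed in a solvent model: each such model acts on the gas-phase geometries as they are. This step has a barrier of 5.2 kcal/mol in the gas phase and one of 5.6 kcal/mol in a conductor-like polarizable continuum model of toluene: a change of +0.4 kcal/mol. With 44 steps of this class counted, the shifts centre on a median of +0.5 kcal/mol, with eight of ten inside +0.2 kcal/mol to +0.8 kcal/mol; this step belongs to those counted and lies within that span. When a further step of the class is taken up, the barrier in the conductor-like model of toluene is estimated as the one in the gas phase plus 0.5 kcal/mol; that estimate has a margin of 0.3 kcal/mol (so far does the span reach from its median); the margin takes up the spread of the shift: how near a continuum model comes to a real solvent is another matter; at 0.3 kcal/mol the margin is over half of the median's 0.5 kcal/mol: the rule says which way the barrier shifts rather than how far. Carried out on this step, the rule gives 5.2 kcal/mol plus 0.5 kcal/mol, that is 5.7 kcal/mol; the calculation in the conductor-like model of toluene gives 5.6 kcal/mol, and that leaves 0.1 kcal/mol, inside the margin; the barrier in the gas phase, left as it is, lies 0.4 kcal/mol from the value computed in the conductor-like model of toluene.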